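What sits on the reacting atoms? The step as drawn is `C/[CH:1]=[N+:2]1\CCC(=O)[N-:7]1.C[N:9]=[CH2:4]>>C[C@H:1]1[N:2]2CCC(=O)[N:7]2[CH2:4][N:9]1C`. In the left-hand molecule, C1 carries a methyl group and one hydrogen and is joined by a double bond to N2. N2 bears the formal positive charge and stands in a five-membered ring, where it is bonded directly to N7, which bears the formal negative charge. A carbonyl group sits next to N7 in that ring, and two methylene groups link the carbonyl carbon back to N2. In the right-hand molecule, N9 carries a methyl group, and C4 is a methylene end, joined to N9 by a double bond.

The step drawn here, read from left to right, is a 1,3-dipolar cycloaddition of an azomethine imine to an imine. The drawing asks for two new bonds: C1-N9 forms and N7-C4 forms. C1-N2 drops to a single bond. N9-C4 drops to a single bond.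

None of that says what the step costs. The saddle point, which has the exo shape, and the minima on both sides were optimised at B3LYP-D3(BJ)/def2-SVP, and every other level here is a single point on those structures. How high is the barrier? How far does that number differ from one level to another? And what lies between the two ends of the path?

Energies are given in electronic energy at B3LYP-D3(BJ)/def2-SVP in the gas phase and a barrier is counted from the separated molecules, unless something else is named. On that footing the structures give a barrier of 4.1 kcal/mol above the separated molecules, in electronic energy at B3LYP-D3(BJ)/def2-SVP in the gas phase.

A barrier is always a barrier at some level, so what do the other levels say? The first single point comes to a barrier of 5.7 kcal/mol above the separated molecules, in electronic energy at PBE0-D3(BJ)/def2-TZVP//B3LYP-D3(BJ)/def2-SVP in the gas phase. Two further levels share one functional and differ in basis set. What does each of them give? One comes to a barrier of 6.9 kcal/mol above the separated molecules, in electronic energy at ωB97X-D/6-311+G(d,p)//B3LYP-D3(BJ)/def2-SVP in the gas phase. The other comes to a barrier of 9.1 kcal/mol above the separated molecules, in electronic energy at ωB97X-D/def2-TZVP//B3LYP-D3(BJ)/def2-SVP in the gas phase.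

The same question goes to the two ends of the path. The starting figure here is a reaction energy of -33.8 kcal/mol between the separate, relaxed molecules of the two sides, in electronic energy at B3LYP-D3(BJ)/def2-SVP in the gas phase. Next stands a reaction energy of -35.4 kcal/mol between the separate, relaxed molecules of the two sides, in electronic energy at PBE0-D3(BJ)/def2-TZVP//B3LYP-D3(BJ)/def2-SVP in the gas phase. Then comes a reaction energy of -36.4 kcal/mol between the separate, relaxed molecules of the two sides, in electronic energy at ωB97X-D/6-311+G(d,p)//B3LYP-D3(BJ)/def2-SVP in the gas phase. The last single point brings a reaction energy of -34.3 kcal/mol between the separate, relaxed molecules of the two sides, in electronic energy at ωB97X-D/def2-TZVP//B3LYP-D3(BJ)/def2-SVP in the gas phase.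

One question remains for the barriers: how far does each single-point figure lie from the figure of the geometry's own level? Taking the levels in the same order, with B3LYP-D3(BJ)/def2-SVP as the reference, PBE0-D3(BJ)/def2-TZVP//B3LYP-D3(BJ)/def2-SVP gives a barrier, counted from the separated molecules, that is 1.6 kcal/mol higher, in electronic energy in the gas phase. Next, with B3LYP-D3(BJ)/def2-SVP as the reference, ωB97X-D/6-311+G(d,p)//B3LYP-D3(BJ)/def2-SVP gives a barrier, counted from the separated molecules, that is 2.8 kcal/mol higher, in electronic energy in the gas phase. Finally, with B3LYP-D3(BJ)/def2-SVP as the reference, ωB97X-D/def2-TZVP//B3LYP-D3(BJ)/def2-SVP gives a barrier, counted from the separated molecules, that is 5.0 kcal/mol higher, in electronic energy in the gas phase.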